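The reactant `CC(N)CC(=O)O` is a short chain whose reacting atoms can be read directly from the labelled drawing, `N[CH:5]([CH3:7])[CH2:4][C:3](=O)O`. C5 carries the amino group, the methyl carbon C7 and one hydrogen, and it is joined to the methylene carbon C4. C4 in turn is joined to C3, the carbon of the carboxylic acid group. The products are `[CH2:4]=[CH:5]N` and `[CH3:7][C:3](=O)O`. To get from one side to the other, the methyl carbon has to change its partner: C5-C7 breaks and C7-C3 forms. In the same step C4-C3 breaks, which separates the two fragments, and C5-C4 rises to a double bond. The reacting atoms C3, C4, C5 and C7 form a ring of four atoms at the transition state.

From the structures alone, the forecaster pictured a shift of an alkyl group across the chain, coupled to the cleavage of a carbon-carbon bond. The forecaster reasoned that a methyl carbon has neither a lone pair nor a pi system with which to bridge two centres at once, so that it should be a poor migrating group. The forecaster therefore expected a barrier above that of ordinary bond-breaking steps. The forecaster argued that the amino group on C5 and the carboxyl group on C3 would help only slightly. On the sequence, the forecaster reasoned that the methyl group should loosen from C5 and begin to approach C3 before C4-C3 would have a reason to give way. The transition state was expected in the middle of the path, with the methyl group between its two partners. The path as a whole was expected to run in two stages through one saddle, detachment of the methyl group and then collapse to the fragments.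

Two conventions are needed to follow the computed path. On the energies, energies are given in electronic energy at B3LYP-D3(BJ)/def2-SVP in the gas phase, unless something else is named, and a barrier is counted from the minimum at the reactant end of the path. On the bonding, by bond order is meant the Wiberg bond order in the IAO basis, by charge the IAO charge.

The place to look on the way up is the methyl carbon and its two partners, with the bond between C4 and C3 as the point of reference: at 26% of the stretch of the path in which the bonds change the electronic energy at B3LYP-D3(BJ)/def2-SVP in the gas phase is 69.4 kcal/mol above the minimum at the reactant end of the path, with C7-C3 at 2.20 Å (bond order 0.18), C5-C7 at 2.25 Å (0.57), C4-C3 at 1.51 Å (0.95). How do the three bonds stand once the top has been passed? In the calculation, at 49% of that stretch the energy is 81.5 kcal/mol, with C7-C3 at 1.84 Å (bond order 0.69), C5-C7 at 2.44 Å (0.08), C4-C3 at 1.57 Å (0.83).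

Where on this stretch does each bond reach its midpoint? For the bond that releases the methyl group, C5-C7 is half changed at 30% of the stretch of the path in which the bonds change. For the bond that separates the fragments, C4-C3 is half changed at 74% of that stretch. Turning to the sequence: the blind forecast that C5-C7 would change before C4-C3 along the path holds: along the path C4-C3 lags behind C5-C7. The new bond can be set against the same reference, and along the path C4-C3 lags behind C7-C3.

The location of the saddle point is the next question, and the transition state comes at 44% of the stretch of the path in which the bonds change. The blind forecast that the transition state would be central holds: judged by how far the bond changes have come, the transition state is central. As to the form of the path as a whole, the forecast that the path would run in two stages does not hold: the path has a single stage.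

There remains the height of the climb. The path's own level yields a barrier in electronic energy above the minimum at the reactant end of the path at B3LYP-D3(BJ)/def2-SVP in the gas phase that comes to 83.2 kcal/mol. A single-point energy on the same geometries gives a barrier in electronic energy above the minimum at the reactant end of the path at ωB97M-V/def2-TZVP//B3LYP-D3(BJ)/def2-SVP in the gas phase that comes to 85.8 kcal/mol. For the height, the blind forecast of 85.0 kcal/mol for the barrier in electronic energy above the minimum at the reactant end of the path at B3LYP-D3(BJ)/def2-SVP in the gas phase came out 1.8 kcal/mol too high, which counts as a hit.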